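The benzyl member: `O=[S@@:4]1[CH2:6][CH:3]=[CH:8][C@H:1](Cc2ccccc2)[O:5]1>>O=[S:4]=[O:5].c1ccc(C/[CH:1]=[CH:8]/[CH:3]=[CH2:6])cc1`. The 3-nitrophenyl member: `O=[N+]([O-])c1cccc([C@H:1]2[CH:8]=[CH:3][CH2:6][S@@:4](=O)[O:5]2)c1>>O=[N+]([O-])c1cccc(/[CH:1]=[CH:8]/[CH:3]=[CH2:6])c1.O=[S:4]=[O:5]`. The two reactions shown share their class: either one, taken from left to right as drawn, is a retro-hetero-Diels-Alder loss of sulfur dioxide from a sultine to a diene.

The single change between the two structures is the group on C1: benzyl in the benzyl member, 3-nitrophenyl in the 3-nitrophenyl member. Everything else in these notes on the drawing goes for both.

Left-hand side: one molecule, a six-membered ring running S4, C6, C3, C8, C1, O5 and back to S4, with a double bond between C3 and C8 and an exocyclic oxygen on S4.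

Right-hand side: two molecules. One is sulfur dioxide, made up of S4, O5 and the exocyclic oxygen. The other is the open-chain diene C1, C8, C3, C6, with C6 as its terminal methylene.

Bonds gone: C6-S4 and C1-O5 break, and the ring is open. C3-C8 drops to a single bond. New on the right-hand side: C6-C3, C8-C1 and O5-S4 each rise to a double bond.

Where the group sits: directly on C1, an atom whose bonds change, on both sides. On the left-hand side C1 is the ring carbon bonded to O5; on the right-hand side it is the diene end opposite C6. In the benzyl member C1 carries the methylene of the group, and the phenyl ring hangs from that methylene. In the 3-nitrophenyl member a phenyl ring carbon is bonded straight to C1, and the nitro group stands further off, meta to that bond.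

What is compared throughout is the electronic reaction energy at B3LYP-D3(BJ)/def2-SVP; reaction energies are ranked with their signs, the more negative being the lower, and not ranked at 1.0 kcal/mol or less apart; right-hand side less left-hand side, taken between the separate, relaxed molecules of the two sides: that is either member's reaction energy; structures are not part of the comparison: reactants and products are the gas-phase ones in both media.

In the gas phase the reaction energy of the benzyl member is 17.0 kcal/mol and that of the 3-nitrophenyl member 10.4 kcal/mol; the two differ by 6.6 kcal/mol, with the 3-nitrophenyl member the lower.

For the reaction energy in a conductor-like polarizable continuum model of acetonitrile the calculation returns 17.8 kcal/mol for the benzyl member and 10.3 kcal/mol for the 3-nitrophenyl member; the two differ by 7.5 kcal/mol, with the 3-nitrophenyl member the lower.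

The difference, the 3-nitrophenyl member's reaction energy less the benzyl member's, is itself a reaction energy: that of a formal exchange, the 3-nitrophenyl member's reaction run forwards and the benzyl member's run backwards.

The step from the gas phase to the conductor-like model of acetonitrile changes the reaction energy of the benzyl member by +0.8 kcal/mol and that of the 3-nitrophenyl member by -0.1 kcal/mol; that takes the difference from -6.6 kcal/mol to -7.5 kcal/mol: a change of 0.9 kcal/mol.

For 240 pairs from 221 reactions of the class, this change of medium shifts a reaction energy by 0.6 kcal/mol and the difference within a pair by 0.3 kcal/mol, median sizes; in eight pairs out of ten the difference changes by at most 0.7 kcal/mol; 132 pairs can be ranked in the gas phase, and in the conductor-like model of acetonitrile the ranking is unchanged in 120, reversed in none and lost, as too close, in 12; this pair was itself counted.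

If a further pair from the class is to be judged, take the difference in the conductor-like model of acetonitrile to be its value in the gas phase: within 0.7 kcal/mol of that value eight times out of ten; the lower member stays the lower in 120 of 132 pairs that can be ranked; single reaction energies are shifted at least twice as much, 0.6 kcal/mol against 0.3 kcal/mol in the median; the accuracy of the continuum model is not what these counts test.

The rule, applied to this pair, misses by 0.9 kcal/mol, outside the 0.7 kcal/mol allowed; the ranking is the same both times: the 3-nitrophenyl member lies lower in the gas phase and in the conductor-like model of acetonitrile.

How often such an estimate holds was counted on some computed cases of the class; for further cases it may hold less often.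

Oxidised sulfur needs a larger basis than def2-SVP. On the same geometries the more reliable ωB97M-V/def2-TZVP gives gas-phase reaction energies of +9.9 kcal/mol for the benzyl member and +5.5 kcal/mol for the 3-nitrophenyl member.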